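Groups first, as drawn in `CC(C)C[S@:3]([CH2:4][CH:8]=[CH2:2])=[O:7]>>CC(C)C[S:3][O:7][CH2:2][CH:8]=[CH2:4]`. S3 is a stereocentre of the sulfoxide and carries three groups: the doubly bonded O7, an isobutyl group through its methylene carbon, and the allyl unit through C4. The isobutyl group branches at the carbon next to that methylene. C4 is a methylene joined to C8, which bears one hydrogen, and C8 is double-bonded to C2, the terminal methylene. C2 and C4 carry hydrogens and no substituent of their own. The transition state has a ring of five atoms: S3, O7, C2, C8 and C4. Around that ring, C2-O7 forms, C4-S3 breaks, C8-C4 rises to a double bond, C2-C8 drops to a single bond and S3-O7 drops to a single bond. In the product, O7 links S3 to C2, S3 bears the isobutyl group and O7, and C4 is the new terminal methylene. For this reaction's class there is a card (the numbers of one class's reactions, counted together), made from 32 reactions that we computed ourselves; as drawn, each is a [2,3]-sigmatropic rearrangement of an allylic sulfoxide or selenoxide (the Mislow-Evans type); all of them start from allyl methyl sulfoxide, an allyl methyl sulfoxide with a group on the middle carbon, an (E) group on the far end carbon or two methyl groups on the far end carbon of the allyl part, or a sulfoxide with an unsubstituted allyl group and a carbon group other than methyl on sulfur; each holds 6 to 11 non-hydrogen atoms in all. The setting: electronic energy, ωB97M-V/def2-TZVP//B3LYP-D3(BJ)/def2-SVP, the gas phase; a barrier is measured from the minimum at the reactant end of the path. On the card the middle eight tenths of the barriers run from 23.8 kcal/mol to 28.6 kcal/mol, around a median of 25.6 kcal/mol. How far the median of the others carries as an estimate, the members show: left out in turn and given it, they are missed by 1.6 kcal/mol on the mean; for 75% of them it lies within two kcal/mol. Left out in its turn, this reaction is given 25.6 kcal/mol. For this reaction the calculation gives a barrier of 25.4 kcal/mol. Against the card's middle eight tenths this barrier lies inside the span. By 0.2 kcal/mol the estimate is too high: a miss smaller than the card's mean error, 1.6 kcal/mol. At the saddle point, C2-O7: between 2.02 Å and 2.12 Å in eight of ten of the card's reactions, 2.07 Å by the card's estimate, 2.07 Å in the calculation; C4-S3: between 2.42 Å and 2.54 Å in eight of ten of the card's reactions, 2.49 Å by the card's estimate, 2.46 Å in the calculation.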